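`[H]/N=[C:6]([C:7](=O)O)/[CH:5]=[N:4]/C`

C7-N4 has to be made and C7-C6 has to be broken in `[H]/N=[C:6]([C:7](=O)O)/[CH:5]=[N:4]/C>>C[N:4]([C:7](=O)O)[CH:5]=[C:6]=N`. A carbon-nitrogen bond forms, a carbon-carbon bond breaks, a carbon-carbon single bond becomes a double bond and a carbon-nitrogen double bond becomes a single bond: this pattern the step shares with the other members of its class, steps that start from one molecule, all from a public data set, all recomputed at one level. In the steps of one class the same bonds change and the same ones share an atom; the members have at most 10 non-hydrogen atoms.

What is the reactant? It is an open-chain carboxylic acid with the carboxyl group at one end and a methyl group at the other, and neither it nor the product carries a formal charge. The carboxyl group consists of C7 with a doubly bonded oxygen and a hydroxyl group. C7 is bonded to C6, and C6 also carries a double bond to a nitrogen that bears one hydrogen. C5 bears one hydrogen and a double bond to N4, and N4 bears the methyl group. Two carbon-nitrogen double bonds thus stand in the chain, joined through C6-C5.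

Which atoms does the change touch? They are C7, C6, C5 and N4, and at the saddle point these reacting atoms form a ring of four atoms. C6-C5 rises to a double bond, and C5-N4 drops to a single bond.

What is new in the product? N4 now bears three single bonds: to the methyl group, to C5 and to C7. C6 stands between two double bonds, one to C5 and one to its nitrogen.

Both barriers count from the minimum at the reactant end of the path, at B3LYP-D3(BJ)/def2-SVP in the gas phase, with geometries and harmonic frequencies of that level; in this class one molecule passes through the saddle point. The zero-point energy is the vibrational energy left at absolute zero; the saddle point's share less the starting point's is added to the electronic barrier. This step has an electronic barrier of 58.6 kcal/mol; with zero-point energy it stands at 56.5 kcal/mol: a correction of -2.1 kcal/mol. Over 281 counted steps of the class: a median correction of -2.1 kcal/mol, -3.2 kcal/mol to -1.4 kcal/mol for four in five; this step's correction lies inside that range. On a further step of the class take 2.1 kcal/mol off the electronic barrier and keep a margin of 1.1 kcal/mol: that held in at least four of five counted steps. For this step the median correction gives 56.5 kcal/mol, the computed barrier 56.5 kcal/mol: a gap of 0.0 kcal/mol, inside the margin.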